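Start at the reactant end, with every bond still as drawn. The reactant is `C=C1O[CH2:6][N+:5]1(C)[O-:2]`, the product `C=C1O[CH2:6][O:2][N:5]1C`. What can be read off the drawings alone? In the reactant the methylene carbon C6 sits in a four-membered ring, bonded to the ring oxygen and to N5. N5 carries a formal positive charge, a methyl group, the carbon that bears the exocyclic methylene group, and O2, which carries the formal negative charge. In the product O2 stands between C6 and N5, the ring has five members, and the formal charges are gone. Two bonds are at issue: C6-O2 forms and C6-N5 breaks. C6 moves from the nitrogen to the oxygen next to it.

A sceptic does not take the arrow for an answer. What has to be known? How many stages does the path have? Where on it does the transition state lie? How high is it? Where do the atoms stand at the top, and where near the product end?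

Words need fixing ahead of any number: bond orders are Wiberg bond orders in the IAO basis and charges are IAO charges. On the number of stages, the path has a single stage.

Next, the place of the saddle point. The calculation finds that the transition state lies at 18% of the stretch of the path in which the bonds change. Measured on the bonds themselves, judged by how far the bond changes have come, the transition state is early.

An energy is worth nothing until its convention is known. For what comes now, the level is B3LYP-D3(BJ)/def2-SVP in the gas phase and the energies are given in electronic energy, unless something else is named; a barrier is counted from the minimum at the reactant end of the path.

What is there to look at in the molecule at the top? The two distances from C6 to its partners and their bond orders are the things to read. There, 18% into the stretch of the path in which the bonds change, the electronic energy at B3LYP-D3(BJ)/def2-SVP in the gas phase stands at 44.3 kcal/mol above the minimum at the reactant end of the path; C6-O2 is 1.98 Å long (bond order 0.31), C6-N5 is 1.74 Å long (0.56).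

How high is the climb, then? The path's own answer is a barrier of 44.3 kcal/mol in electronic energy above the minimum at the reactant end of the path at B3LYP-D3(BJ)/def2-SVP in the gas phase. One method alone is thin ground for a careful reader, and a second evaluation on the same geometries yields a barrier of 46.3 kcal/mol in electronic energy above the minimum at the reactant end of the path at ωB97M-V/def2-TZVP//B3LYP-D3(BJ)/def2-SVP in the gas phase.

How does each bond's change spread over the path? For the breaking bond, C6-N5 reaches half of its change at 27% of the stretch of the path in which the bonds change. For the forming bond, C6-O2 reaches half of its change at 36% of that stretch.

What remains to be checked is the product end. Is C6 there held by O2, what is left of its tie to N5, and where does the energy stand relative to the start? In the computed path, 95% into the stretch of the path in which the bonds change, the electronic energy at B3LYP-D3(BJ)/def2-SVP in the gas phase stands at 12.8 kcal/mol below the minimum at the reactant end of the path; C6-O2 is 1.61 Å long (bond order 0.88), C6-N5 is 2.01 Å long (0.03).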